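Start with the ring, `C[c:8]1c(=O)o[cH:9][cH:4][cH:2]1`, and look at what sits on its two reacting ends. C8 bears the methyl group and is bonded to the lactone carbonyl carbon. C9 bears a single hydrogen and is bonded to the ring oxygen. Now take the alkyne of the 2-thienyl member, `c1csc([C:7]#[CH:3])c1`. C3 is the terminal carbon with its hydrogen, and C7 carries the group that varies, here a thiophene ring joined through the carbon next to its sulfur.

What happens when the two meet? Written out with its labels, the reaction is `C[c:8]1c(=O)o[cH:9][cH:4][cH:2]1.c1csc([C:7]#[CH:3])c1>>C[C@:8]12C(=O)O[C@H:9]([CH:4]=[CH:2]1)[CH:3]=[C:7]2c1cccs1`. Two bonds form, C8-C7 and C9-C3, and C8 and C9 become the two bridgehead atoms of the product, with the lactone as one bridge. Around the new bonds, C2-C4 rises to a double bond. C8-C2 drops to a single bond, and C4-C9 drops to a single bond. C7-C3 is drawn triple in the alkyne and double in the product. The pairing is the same in all four members: the carbon with the group joins the carbon with the methyl group, and the terminal carbon joins the carbon next to the ring oxygen.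

The ring stays the same throughout. Only the group on C7 changes, and you meet it in `[CH:3]#[C:7]SC`, the methylthio member, in `[CH:3]#[C:7]C(F)(F)F`, the trifluoromethyl member, and in `[CH:3]#[C:7]OC`, the methoxy member. How would you sort them? Look at the atom that joins the group to C7. In the methylthio and methoxy members it is sulfur or oxygen, with a methyl group behind it. In the 2-thienyl and trifluoromethyl members it is carbon: a ring carbon in one, a carbon holding three fluorines in the other. Notice also where the group ends up. In the product the group on C7 and the methyl group on C8 stand on bonded atoms.

What would you guess from these drawings alone? A forecaster who saw only the structures reasoned that the lactone would lower the ring's empty orbital and that the ring oxygen and the methyl group would push up its filled orbital. It concluded that the ring could then work with electron-rich and electron-poor alkynes alike. The forecaster reasoned that the barrier would hinge on how strongly the group polarizes the triple bond and how well its orbital energies would suit those of the ring. It expected the methoxy group to be the strongest donor and to raise the alkyne's filled orbital toward the ring's empty one, and this member should have the lowest barrier. The forecaster thought that sulfur would overlap poorly with carbon and that the methylthio member should come next. It expected the trifluoromethyl group to pull density out of the triple bond and to switch to the other orbital pairing, and this member should come third. The forecaster judged that the 2-thienyl group would polarize the triple bond weakly and that this member should have the highest barrier.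

Now to the calculation. Energies are given in electronic energy at ωB97M-V/def2-TZVP//B3LYP-D3(BJ)/def2-SVP in the gas phase, unless something else is named, and a barrier is counted from the separated molecules. On the ordering of the four, the blind forecast that the barriers would rise in the order the methoxy member, the methylthio member, the trifluoromethyl member and the 2-thienyl member does not hold: in rising order of the barrier in electronic energy above the separated molecules at ωB97M-V/def2-TZVP//B3LYP-D3(BJ)/def2-SVP in the gas phase: the trifluoromethyl member, 20.9 kcal/mol; the 2-thienyl member, 22.1 kcal/mol, and the methoxy member, 22.2 kcal/mol, and the methylthio member, 23.1 kcal/mol, about the same. Across the series that makes a range of 2.2 kcal/mol between the lowest and the highest value of the barrier in electronic energy above the separated molecules at ωB97M-V/def2-TZVP//B3LYP-D3(BJ)/def2-SVP in the gas phase in the series. Beside it the series also has a range of 3.5 kcal/mol between the lowest and the highest value of the barrier in electronic energy above the separated molecules at B3LYP-D3(BJ)/def2-SVP in the gas phase in the series.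

What else changes from member to member? Take the reaction energy. In rising order of the reaction energy in electronic energy between the separate, relaxed molecules of the two sides at ωB97M-V/def2-TZVP//B3LYP-D3(BJ)/def2-SVP in the gas phase: the methoxy member, -48.9 kcal/mol; the trifluoromethyl member, -43.9 kcal/mol; the methylthio member, -36.9 kcal/mol, and the 2-thienyl member, -36.4 kcal/mol, about the same.

Now look inside the transition state. Bond orders are Wiberg bond orders in the IAO basis and charges are IAO charges, at B3LYP-D3(BJ)/def2-SVP. How far along are the new bonds at that point? The transition state is early in all four members. On average the two forming bonds stand at 32% of their change in bond order at the transition state of the 2-thienyl member, and on average the two forming bonds stand at 33% of their change in bond order at the transition state of the methylthio member. Likewise, on average the two forming bonds stand at 32% of their change in bond order at the transition state of the trifluoromethyl member, and on average the two forming bonds stand at 31% of their change in bond order at the transition state of the methoxy member.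

How evenly do the two bonds change? In rising order of the synchronicity at the transition state: the 2-thienyl member, 0.45; the methylthio member, 0.51; the methoxy member, 0.76; the trifluoromethyl member, 0.84. Look at the 2-thienyl and methylthio members on their own. C9-C3 is further along than C8-C7 at the transition state of the 2-thienyl member, and at the transition state of the methylthio member, C9-C3 is further along than C8-C7.

And the length of that bond? The optimised structures have C9-C3 measuring 1.93 Å at the transition state of the 2-thienyl member and C9-C3 measuring 1.95 Å at the transition state of the methylthio member. The remaining two have C9-C3 measuring 2.14 Å at the transition state of the trifluoromethyl member and C9-C3 measuring 2.11 Å at the transition state of the methoxy member.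

Finally, go round the four reacting carbons and read their charges, beginning with the atom that carries the varied group. In rising order of the charge on C7 at the transition state: the methylthio member, -0.20 e; the trifluoromethyl member, -0.12 e; the 2-thienyl member, -0.01 e; the methoxy member, 0.15 e. Its neighbour comes next: in rising order of the charge on C3 at the transition state: the methoxy member, -0.31 e; the 2-thienyl member, -0.20 e, and the methylthio member, -0.19 e, about the same; the trifluoromethyl member, -0.16 e. Cross over to the ring, to the atom with the methyl group: in rising order of the charge on C8 at the transition state: the methylthio member, -0.06 e, and the 2-thienyl member, -0.04 e, and the methoxy member, -0.04 e, about the same; the trifluoromethyl member, -0.01 e. At the ring end next to the oxygen, the calculation places a charge of 0.11 e on C9 at the transition state of the 2-thienyl member and a charge of 0.11 e on C9 at the transition state of the methylthio member. The same atom has a charge of 0.10 e on C9 at the transition state of the trifluoromethyl member and a charge of 0.11 e on C9 at the transition state of the methoxy member.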